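Let us put the step on the board, `COC(=O)c1c[n:7][c:9]([N:8]=[N+:6]=[N-:1])s1>>COC(=O)c1c[n:7]2[c:9](s1)[n:8][n:6][n:1]2`, and name its bonds. N7-N1 forms, and it is the one new bond; nothing breaks as drawn. C9-N8 rises to a double bond, and N7-C9 drops to a single bond. N7 is the ring nitrogen joined to C9, and N1 is the terminal atom of the chain N8, N6, N1 that hangs on C9. The product as drawn has two five-membered rings sharing an edge. The step drawn here, read from left to right, is an azide-tetrazole ring closure.

The saddle point and the minima on both sides were optimised at B3LYP-D3(BJ)/def2-SVP, and every other level here is a single point on those geometries. What does each change of level do to the barrier of this step? And how high is that barrier at each level? The level is B3LYP-D3(BJ)/def2-SVP in the gas phase and the energies are given in electronic energy, unless something else is named; a barrier is counted from the reactant at its lowest located minimum.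

We start with the dispersion term alone, and for this saddle point at B3LYP-D3(BJ)/def2-SVP, in electronic energy, the D3(BJ) dispersion term moves the barrier, counted from the reactant at its lowest located minimum, by 0.6 kcal/mol, which counts as about the same. A different basis set comes next: in electronic energy in the gas phase, the change from B3LYP-D3(BJ)/def2-SVP to B3LYP-D3(BJ)/6-31G(d)//B3LYP-D3(BJ)/def2-SVP lowers the barrier, counted from the reactant at its lowest located minimum, by 3.3 kcal/mol. Now we take three further levels, one at a time. For the first of them, in electronic energy in the gas phase, the change from B3LYP-D3(BJ)/def2-SVP to M06-2X/def2-TZVP//B3LYP-D3(BJ)/def2-SVP raises the barrier, counted from the reactant at its lowest located minimum, by 2.0 kcal/mol. The second brings in another hybrid: in electronic energy in the gas phase, the change from B3LYP-D3(BJ)/def2-SVP to PBE0-D3(BJ)/def2-SVP//B3LYP-D3(BJ)/def2-SVP moves the barrier, counted from the reactant at its lowest located minimum, by 0.3 kcal/mol, which counts as about the same. The third closes the series, and in electronic energy in the gas phase, the change from B3LYP-D3(BJ)/def2-SVP to ωB97X-D/6-311+G(d,p)//B3LYP-D3(BJ)/def2-SVP moves the barrier, counted from the reactant at its lowest located minimum, by 0.4 kcal/mol, which counts as about the same.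

Now the barriers themselves, level by level, in the same order. On the geometries optimised at B3LYP-D3(BJ)/def2-SVP, the saddle point's and those of the minima on both sides, the barrier in electronic energy above the reactant at its lowest located minimum in the gas phase comes to 24.4 kcal/mol at B3LYP-D3(BJ)/def2-SVP, 25.0 kcal/mol at B3LYP/def2-SVP, 21.1 kcal/mol at B3LYP-D3(BJ)/6-31G(d), 26.5 kcal/mol at M06-2X/def2-TZVP, 24.7 kcal/mol at PBE0-D3(BJ)/def2-SVP and 24.0 kcal/mol at ωB97X-D/6-311+G(d,p).

That leaves the two ends of the step, and we go through the same levels once more. The calculation has a 7.6 kcal/mol reaction energy in electronic energy between the separate, relaxed molecules of the two sides at B3LYP-D3(BJ)/def2-SVP in the gas phase. Beside it we write an 8.6 kcal/mol reaction energy in electronic energy between the separate, relaxed molecules of the two sides at B3LYP/def2-SVP//B3LYP-D3(BJ)/def2-SVP in the gas phase. On the next line of the board stands a 3.9 kcal/mol reaction energy in electronic energy between the separate, relaxed molecules of the two sides at B3LYP-D3(BJ)/6-31G(d)//B3LYP-D3(BJ)/def2-SVP in the gas phase. Under that we put a 3.8 kcal/mol reaction energy in electronic energy between the separate, relaxed molecules of the two sides at M06-2X/def2-TZVP//B3LYP-D3(BJ)/def2-SVP in the gas phase. Then comes a 3.8 kcal/mol reaction energy in electronic energy between the separate, relaxed molecules of the two sides at PBE0-D3(BJ)/def2-SVP//B3LYP-D3(BJ)/def2-SVP in the gas phase. The series ends with a 2.7 kcal/mol reaction energy in electronic energy between the separate, relaxed molecules of the two sides at ωB97X-D/6-311+G(d,p)//B3LYP-D3(BJ)/def2-SVP in the gas phase.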